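I take the step as drawn: `[OH:1][C@@]1(C)c2cc(COc3ccccc3)nn2CC[C@H]1C.O=[C:7](C)[n+:4]1ccn(C)c1.[O-:6]C(=O)C(C)C>>c1(ccccc1)OCc1cc2[C@@]([C@H](C)CCn2n1)([O:1][C:7](C)=O)C.[OH:6]C(=O)C(C)C.c1c[n:4]cn1C`. The forecaster had the structures, the bonds that change, the method and the questions, but no number. The forecaster pictured the reactants as a tightly bound ion pair. It expected the alcohol to cling to the carboxylate, and it expected the carboxylate to lie close to the cationic ring.

As drawn, the step is an acyl transfer from an acyl imidazolium ion to an alcohol, with a carboxylate taking the proton.

Now I read the drawing myself. The substrate carries its hydroxyl on a ring carbon that also bears a methyl group. In that hydroxyl, O1 holds H1. In the acetyl methylimidazolium, C7 is the acetyl carbon and it sits on N4 of the ring. The isobutyrate offers O6. In the products O1 is bonded to C7, and O6 is bonded to the former H1. So O1-C7 forms and H1-O6 forms. C7-N4 breaks and O1-H1 breaks. I commit to that list.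

What about the proton? The forecaster reasoned that a carboxylic acid would be much more acidic than a tertiary alcohol. It argued that alkoxide character would cost a lot unless O1 was bonding to C7. It reasoned that O1 would become strongly acidic as it committed to C7. So the proton should slide to O6 at or before the top of the barrier. The forecaster expected a transition state with the proton mostly on O6 and with O1-H1 stretched. It expected the two oxygens to stay close, so that the proton would remain shared to some degree.

And the height? The forecaster thought the electrophilic acetyl carbon and the good leaving group would favour a low barrier. It reasoned that charge neutralisation would drive the step strongly downhill. Against this, the ion pair would have to give up part of its electrostatic contact. The forecaster reasoned that the tertiary carbinol centre would hinder approach to C7. The forecaster judged that these pulls would balance in one figure for the barrier.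

Now the calculation. The neural network potential OrbMol v2 supplied both geometries and energies. The potential approximates ωB97M-V with def2-TZVPD. A small network taught on like steps at the potential's target DFT level corrected each electronic energy. Barriers count from the minimum at the start of the path, in gas-phase electronic energy; at the reactant end the molecules form a single complex.

The height comes before anything else for me. For this step I write down a barrier that comes to 16.8 kcal/mol. The blind guess of 14.0 kcal/mol for the barrier lies 2.8 kcal/mol under the calculated value. For the two sides of the step I note a -9.8 kcal/mol reaction energy, between the minima at either end, the products lying together as one complex. One conformer and arrangement of the partners was followed, and a lower one is not ruled out.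

Next, the acetyl carbon. I set O1-C7 at 1.96 Å at the saddle beside an O1-C7 separation of 1.35 Å at the end of the path. On the ring side I set C7-N4 at 1.45 Å at the path's start beside C7-N4 at 1.51 Å in the transition state. GFN2-xTB yielded the Wiberg bond orders. The saddle point carries O1-C7 with a bond order of 0.36 at the transition state and C7-N4 with a bond order of 0.83.

The proton's two bonds remain. The same picture shows H1-O6 with a bond order of 0.56 and O1-H1 with a bond order of 0.27. On the carboxylate side I set H1-O6 at 0.98 Å at the product end beside H1-O6 at 1.10 Å at the saddle. The forecast of 1.08 Å for H1-O6 is 0.02 Å shorter than the calculated value. On the alcohol side I set O1-H1 at 0.99 Å at the reactant end of the path beside O1-H1 measuring 1.35 Å at the saddle point. The guess of 1.40 Å for O1-H1 is 0.05 Å longer than the calculated value. Zero-point energy is left out of the electronic energies, and a hydrogen moves in this step. At the end of this path the imidazole has left the carbon; a shallow tetrahedral adduct on the way is not ruled out at the reference level.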